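`C/C(O)=C(/C)[N:3]=[C:8]=O.[H][H]`

Four atoms make up the ring in which the bonds change at the saddle point: N3, C8, Ha and Hb. The reactants are the isocyanate `C/C(O)=C(/C)[N:3]=[C:8]=O` and dihydrogen `[H][H]`. In the isocyanate, N3 is joined to C8 by a double bond, and C8 carries a second double bond to the terminal oxygen. The nitrogen also holds the alkenyl carbon, whose neighbour across the carbon-carbon double bond carries a hydroxyl group and a methyl group. The product is the formamide `C/C(O)=C(/C)[NH:3][CH:8]=O`. Reading one structure against the other gives the list of changes. C8-Ha forms, N3-Hb forms, and Hb-Ha breaks. N3-C8 drops to a single bond, while the carbonyl oxygen stays on C8. The alkenyl part with its hydroxyl group is drawn the same on both sides of the arrow. The whole addition is one step through that four-membered arrangement of the reacting atoms.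

The saddle point and the minima on both sides were optimised at B3LYP-D3(BJ)/def2-SVP; each of the other levels is a single point on those geometries. How high is the barrier of this step, and by how much does the number differ when another level is applied to the same structures? On the convention, what follows is electronic energy at B3LYP-D3(BJ)/def2-SVP in the gas phase wherever nothing else is named, with each barrier counted from the separated molecules.

The shifts come before the barriers themselves. With the dispersion term left out, set against B3LYP-D3(BJ)/def2-SVP, B3LYP/def2-SVP//B3LYP-D3(BJ)/def2-SVP raises the barrier, counted from the separated molecules, by 2.7 kcal/mol, both in electronic energy in the gas phase. For the next level, set against B3LYP-D3(BJ)/def2-SVP, M06-2X/def2-TZVP//B3LYP-D3(BJ)/def2-SVP raises the barrier, counted from the separated molecules, by 4.7 kcal/mol, both in electronic energy in the gas phase. For the remaining one, set against B3LYP-D3(BJ)/def2-SVP, ωB97M-V/def2-TZVP//B3LYP-D3(BJ)/def2-SVP raises the barrier, counted from the separated molecules, by 1.5 kcal/mol, both in electronic energy in the gas phase. As for the barriers in the same order of levels, on the geometries optimised at B3LYP-D3(BJ)/def2-SVP, the saddle point's and those of the minima on both sides, the barrier in electronic energy above the separated molecules in the gas phase comes to 57.4 kcal/mol at B3LYP-D3(BJ)/def2-SVP, 60.0 kcal/mol at B3LYP/def2-SVP, 62.0 kcal/mol at M06-2X/def2-TZVP and 58.9 kcal/mol at ωB97M-V/def2-TZVP.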